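I start with the drawing: `Clc1cccc(-c2cc[n:6]cc2)c1.C[C:4](=[O:7])[O:9][OH:1]>>Clc1cccc(-c2cc[n+:6]([O-:1])cc2)c1.C[C:4]([OH:7])=[O:9]`. On the left I see a six-membered ring with one nitrogen, N6. N6 carries no substituent of its own. Directly across the ring sits an aryl group, and that aryl ring has a chlorine in the meta position. The partner is a peracid. C4 bears a methyl group, a double bond to O7 and a single bond to O9. O9 is joined to O1, and O1 bears H1.

As drawn, from left to right, this step is an oxidation of a pyridine at nitrogen to its N-oxide by a peracid.

Now I list the bonds. N6-O1 forms and H1-O7 forms. O1-H1 breaks and O1-O9 breaks. That makes two bonds formed and two broken. On the right, O9-C4 rises to a double bond and C4-O7 drops to a single bond. N6 ends with a positive formal charge and O1 with a negative one.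

What should I look for? The forecaster reasoned that the chlorine would lower the nucleophilicity of N6 only slightly across two rings. It reasoned that the stretch of O1-O9 and the travel of H1 would set the height of the barrier. The forecaster expected N6-O1 to change before O1-H1. It pictured H1 staying on O1 until charge would build on the departing oxygen. The forecaster judged the transition state to be central. It assumed that H1 would move past the saddle, and it concluded that the path would run in two stages.

I write those down and turn to the calculation. Energies are given in electronic energy at B3LYP-D3(BJ)/def2-SVP in the gas phase and a barrier is counted from the complex of the two partners, unless something else is named. By bond order is meant the Wiberg bond order in the IAO basis, by charge the IAO charge.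

Where does the transition state lie? The transition state comes at 46% of the stretch of the path in which the bonds change. I stay at that spot and read the four bonds around O1 and H1. 46% into the stretch of the path in which the bonds change, the electronic energy at B3LYP-D3(BJ)/def2-SVP in the gas phase stands at 26.1 kcal/mol above the complex of the two partners; N6-O1 is 1.80 Å long (bond order 0.50), H1-O7 is 1.59 Å long (0.18), O1-H1 is 1.02 Å long (0.68), O1-O9 is 1.90 Å long (0.44). The blind forecast that the transition state would be central does not hold: judged by how far the bond changes have come at the transition state, 30% on average (under 40% early, over 60% late), the transition state is early; the per cent of the stretch says where it lies on the way, which is another measure.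

How high is this saddle? The saddle carries a barrier of 31.6 kcal/mol above the complex of the two partners, in electronic energy at ωB97M-V/def2-TZVP//B3LYP-D3(BJ)/def2-SVP in the gas phase. Beside it stands a barrier of 26.1 kcal/mol above the complex of the two partners, in electronic energy at B3LYP-D3(BJ)/def2-SVP in the gas phase. The blind forecast of 22.0 kcal/mol for the barrier in electronic energy above the complex of the two partners at B3LYP-D3(BJ)/def2-SVP in the gas phase lies 4.1 kcal/mol under the calculated value.

Do the bonds change together or one after the other? Along the path H1-O7 lags behind O1-O9, and along the path H1-O7 lags behind N6-O1. I also compare O1-H1 with O1-O9. Along the path O1-H1 lags behind O1-O9. The blind forecast that N6-O1 would change before O1-H1 along the path holds: along the path O1-H1 lags behind N6-O1. For the shape of the path, the forecast that the path would run in two stages does not hold: the path has a single stage.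

Then I look at H1 and O7 past the saddle. 99% into the stretch of the path in which the bonds change, the electronic energy at B3LYP-D3(BJ)/def2-SVP in the gas phase stands at 5.6 kcal/mol below the complex of the two partners; N6-O1 is 1.38 Å long (bond order 1.13), H1-O7 is 1.04 Å long (0.65), O1-H1 is 1.51 Å long (0.20), O1-O9 is 2.30 Å long (0.02). The point at 99% of that stretch is not the path's end: its energy stands 23.7 kcal/mol above the minimum at the product end of the path. The calculation gives a reaction energy of -29.3 kcal/mol between the minima at the two ends of the path, in electronic energy at B3LYP-D3(BJ)/def2-SVP in the gas phase.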